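Look at two drawings with me: `O[C@H:3]([C:13]#[CH:7])[CH2:9][C:6]#[N:12]>>O[C@@H:3]1[CH:7]=[C:13]1[N:12]=[C:6]=[CH2:9]` is the first reaction, and `Cc1oc[cH:10][n:4]1>>Cc1[o+]c[c-:10][nH:4]1` is the second reaction. They share no molecule, and you will follow each one from its structure to its barrier.

Start with the first reaction. What goes in? One open chain, `O[C@H:3]([C:13]#[CH:7])[CH2:9][C:6]#[N:12]`. At its centre stands C3, a stereocentre that carries four different things: a hydroxyl group, a hydrogen, an ethynyl group and a cyanomethyl group. The ethynyl group is attached through C13, and C7 is its terminal carbon, the one with the hydrogen. The cyanomethyl group is attached through the methylene carbon C9, which leads on to the nitrile carbon C6 and the nitrile nitrogen N12. You have two triple bonds in one molecule, with C3 between them.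

Now read the product, `O[C@@H:3]1[CH:7]=[C:13]1[N:12]=[C:6]=[CH2:9]`, and ask which connections are new. C3-C7 forms, and with C13 already joined to both carbons a ring of three carbons closes. N12-C13 forms, which puts the nitrogen on that ring. What is given up? C3-C9 breaks: the methylene carbon lets go of the stereocentre. C9-C6 rises to a double bond. C6-N12 is drawn triple in the reactant and double in the product, and C13-C7 likewise goes from triple to double as drawn.

What is there at the end that was absent at the start? A three-membered ring with one double bond inside it, and, attached to it, a chain of nitrogen, carbon and methylene joined by two cumulated double bonds. The hydroxyl group stays on C3 throughout. Trace the changing bonds round, from C3 over C9, C6, N12 and C13 to C7 and back to C3: at the transition state the reacting atoms form a ring of six atoms.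

How high is the barrier, and how does it read in each kind of energy? Two conventions come before the numbers. The level is ωB97M-V/def2-TZVP on geometries from B3LYP-D3(BJ)/def2-SVP in the gas phase throughout; each barrier is counted from the minimum at the reactant end of the path. The frequencies at B3LYP-D3(BJ)/def2-SVP give the zero-point and thermal terms; the temperature is 298.15 K. From electronic energy to free energy, the first reaction's barrier in kcal/mol reads 92.8, 89.4 (zero-point energy added), 89.4 (enthalpy), 89.8 (free energy, harmonic, 1 atm), 89.7 (free energy, low modes after Grimme, 1 M).

Turn to the second reaction. What goes in? `Cc1oc[cH:10][n:4]1`, a five-membered ring containing one oxygen and one nitrogen, N4, with a methyl group on the carbon between them. It is a methyl-substituted oxazole. C10 is the other ring neighbour of N4, and it carries H10. The remaining ring carbon lies between C10 and the oxygen. What changes? C10-H10 breaks and N4-H10 forms: the hydrogen steps from a carbon to the neighbouring nitrogen. One bond forms and one breaks, and the ring atoms stay connected exactly as they were. Read the product, `Cc1[o+]c[c-:10][nH:4]1`: N4 now carries a hydrogen, C10 has none and is drawn with a formal negative charge, and the oxygen is drawn with a formal positive charge. The molecule stays neutral overall. The same five kinds of energy come next for it.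

The second reaction's barrier in kcal/mol: electronic energy 90.0; with zero-point energy 85.3; enthalpy 85.7; free energy (harmonic, 1 atm) 84.9; free energy (low modes after Grimme, 1 M) 85.0.

Now set the two drawings side by side. Where are they alike? Each contains one oxygen and one nitrogen, each keeps every atom it started with, and each product is an isomer of its reactant. Where do they part? The first reaction starts from a chain and ends with a ring; the second reaction starts from a ring and keeps it. The first reaction rearranges the carbon and nitrogen skeleton, with two bonds formed and one broken among heavy atoms; the second reaction leaves the skeleton alone and moves one hydrogen. The first reaction has no formal charge on either side of the arrow; the second reaction ends with two. Triple bonds and a stereocentre belong to the first reaction alone.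

One of these contrasts deserves a plain statement: in the second reaction a hydrogen is among the atoms whose bonds form or break, in the first reaction none is; both start from one molecule and end as one. What does zero-point energy do to each barrier? In the calculation, zero-point energy shifts the second reaction's barrier by -4.7 kcal/mol and the first reaction's by -3.4 kcal/mol; 1.3 kcal/mol lies between the two steps, and the lower one is the second reaction's. And the step beyond the enthalpy? Going from enthalpy to free energy (harmonic, 1 atm) moves the first reaction's barrier by +0.4 kcal/mol and the second reaction's by -0.8 kcal/mol: the first reaction's step is the higher by 1.2 kcal/mol. How do the zero-point steps sit among many other computed reactions? Take the first reaction: among the 4,051 computed reactions from one molecule with no hydrogen among the atoms whose bonds form or break the zero-point step has a median of -1.8 kcal/mol and its first and last tenth at -3.3 kcal/mol and -0.8 kcal/mol: the first reaction's, -3.4 kcal/mol, lies below the first. Then the other one: the second reaction's zero-point step, -4.7 kcal/mol, lies between the first and the last tenth of the 2,900 computed reactions from one molecule with a hydrogen among the atoms whose bonds form or break: median -3.7 kcal/mol, first and last tenth -5.5 kcal/mol and -2.6 kcal/mol. One convention is still open, the standard state. A move of the standard state from 1 atm to 1 M changes neither free-energy barrier: one species goes in and one saddle point comes out in each reaction. Where does that leave the two barriers against each other? In electronic energy the first reaction's barrier is the higher by 2.8 kcal/mol, in free energy (low modes after Grimme, 1 M) by 4.7 kcal/mol: the gap has grown by 1.9 kcal/mol. And how does this pair stand among pairs like it? Here the zero-point step is the lower where a hydrogen is among the atoms whose bonds form or break, as in 81 of 100 pairs of this kind.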